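Read this step with me: `C[C@:9]1(c2ccc(Br)cc2)[CH:8]=[CH:3][CH2:5][S:1]1(=O)=O>>C/[C:9](c1ccc(Br)cc1)=[CH:8]\[CH:3]=[CH2:5].O=[S:1]=O`. What sits on the reacting atoms? C9 carries a methyl group and a phenyl ring with bromine para to C9, and it is bonded to S1 and C8. S1 carries two oxygens, and its other neighbour in the ring, C5, is a methylene. Between C5 and C9 lie C3 and C8, each with one hydrogen and joined by the double bond. Count round and you have a five-membered ring.

What must change? C9-S1 breaks and C5-S1 breaks, so sulfur leaves with its two oxygens. C9-C8 rises to a double bond, C3-C5 rises to a double bond, and C8-C3 drops to a single bond. The step drawn here, read from left to right, is a cheletropic loss of sulfur dioxide from a 3-sulfolene to a diene.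

Where do the geometries come from? The saddle point and the minima on both sides were optimised at B3LYP-D3(BJ)/def2-SVP, and every other level you meet today is a single point on those geometries. Two questions are open. How high is the barrier at each level? And how far does that number differ from level to level?

Begin with the level of the geometries, and fix the convention. Unless something else is named, an energy here is an electronic energy at B3LYP-D3(BJ)/def2-SVP in the gas phase, and a barrier is counted from the reactant at its lowest located minimum. For this step the calculation gives a 17.7 kcal/mol barrier in electronic energy above the reactant at its lowest located minimum at B3LYP-D3(BJ)/def2-SVP in the gas phase. Beside it stands a reaction energy of 6.1 kcal/mol in electronic energy between the separate, relaxed molecules of the two sides at B3LYP-D3(BJ)/def2-SVP in the gas phase.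

Now take another functional on the same basis set, PBE0-D3(BJ)/def2-SVP. What do you get? The step now carries a 25.4 kcal/mol barrier in electronic energy above the reactant at its lowest located minimum at PBE0-D3(BJ)/def2-SVP//B3LYP-D3(BJ)/def2-SVP in the gas phase. For the two sides of the reaction you find a reaction energy of 16.7 kcal/mol in electronic energy between the separate, relaxed molecules of the two sides at PBE0-D3(BJ)/def2-SVP//B3LYP-D3(BJ)/def2-SVP in the gas phase. And the shift? Set against B3LYP-D3(BJ)/def2-SVP, PBE0-D3(BJ)/def2-SVP//B3LYP-D3(BJ)/def2-SVP raises the barrier, counted from the reactant at its lowest located minimum, by 7.7 kcal/mol, both in electronic energy in the gas phase.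

Keep that functional and take the other basis set, PBE0-D3(BJ)/def2-TZVP. Here the step carries a 29.5 kcal/mol barrier in electronic energy above the reactant at its lowest located minimum at PBE0-D3(BJ)/def2-TZVP//B3LYP-D3(BJ)/def2-SVP in the gas phase. The two sides stand at a reaction energy of 19.1 kcal/mol in electronic energy between the separate, relaxed molecules of the two sides at PBE0-D3(BJ)/def2-TZVP//B3LYP-D3(BJ)/def2-SVP in the gas phase. Set against B3LYP-D3(BJ)/def2-SVP, PBE0-D3(BJ)/def2-TZVP//B3LYP-D3(BJ)/def2-SVP raises the barrier, counted from the reactant at its lowest located minimum, by 11.8 kcal/mol, both in electronic energy in the gas phase.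

Then go back to the basis set you began with and use a different functional, ωB97X-D/def2-SVP. What comes out this time? You read a 27.3 kcal/mol barrier in electronic energy above the reactant at its lowest located minimum at ωB97X-D/def2-SVP//B3LYP-D3(BJ)/def2-SVP in the gas phase. For the two sides there is a reaction energy of 10.0 kcal/mol in electronic energy between the separate, relaxed molecules of the two sides at ωB97X-D/def2-SVP//B3LYP-D3(BJ)/def2-SVP in the gas phase. Set against B3LYP-D3(BJ)/def2-SVP, ωB97X-D/def2-SVP//B3LYP-D3(BJ)/def2-SVP raises the barrier, counted from the reactant at its lowest located minimum, by 9.6 kcal/mol, both in electronic energy in the gas phase.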